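Notes to self on this one. The forecaster could see the two drawn structures, the bonds that change, the level, the medium and what was asked; it saw no number of the calculation.

The step as drawn: `COC(=O)O[C:2]1=[CH:6][CH:1]=[CH:3][C@@:9]1(C)[CH:4]=O>>COC(=O)O[C:2]1=[C:9](C)[C@H:3]([CH:4]=O)[CH:1]=[CH:6]1`. As drawn, from left to right, this step is a [1,5]-sigmatropic shift of an acyl group around a cyclopentadiene ring.

Reading the drawings comes before anything else. Both structures hold a five-membered carbon ring. On the left, C9 is the quaternary ring carbon: it bears the methyl group and the formyl carbon C4. Its ring neighbours are C2, which bears the carbonate group through oxygen, and C3, which bears one hydrogen. The left-hand ring has its double bonds at C6-C2 and C3-C1. On the right, C4 is bonded to C3, now the saturated ring carbon, and the methyl group stays on C9. The carbonate group stays on C2. So C4-C3 forms and C4-C9 breaks. C9-C2 rises to a double bond and C1-C6 rises to a double bond, while C3-C1 drops to a single bond and C6-C2 drops to a single bond.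

The forecaster pictured C4 partly bonded to both C9 and C3 at the transition state. It reasoned that the carbonyl pi system of the aldehyde would overlap with p orbitals developing on C9 and C3. The forecaster argued that this overlap should stabilise the delocalised transition state. It thought that this would keep the barrier down, and it put a figure on it. The forecaster judged that the product should be the more stable end. It reasoned that C9 would become part of a tetrasubstituted double bond conjugated with the carbonate oxygen. It inferred that a step of this kind should have an early transition state. It expected the breaking C4-C9 bond to be stretched only moderately. It expected the forming C4-C3 bond to be longer still at that point.

Now to the saddle point itself. The calculation locates one with a single imaginary frequency of 462i cm-1, and the path runs in one stage. Of the stretching of the two forming and breaking bonds in the imaginary mode, C4-C3 makes up 52%.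

Start with the bond that has to go. The reactant has a C4-C9 distance of 1.55 Å at the reactant end of the path. The optimised structure of the saddle point has a C4-C9 distance of 1.86 Å at the transition state. The forecast of 2.10 Å for C4-C9 proved 0.24 Å too long.

Now the bond that has to form. The path ends with a C4-C3 distance of 1.53 Å at the product end of the path, and the saddle point has a C4-C3 distance of 1.88 Å at the transition state. The forecast of 2.25 Å for C4-C3 proved 0.37 Å too long. C4-C3 at the transition state, 1.88 Å, and C4-C9, 1.86 Å, are about the same.

Energies are the next thing to write down. Unless the sentence names something else, read every energy as electronic energy at B3LYP-D3(BJ)/def2-SVP in the gas phase and every barrier as measured from the reactant at its lowest located minimum. The calculation gives a 14.7 kcal/mol barrier at B3LYP-D3(BJ)/def2-SVP in the gas phase, in electronic energy, above the reactant at its lowest located minimum. The blind forecast of 19.0 kcal/mol for the barrier in electronic energy above the reactant at its lowest located minimum at B3LYP-D3(BJ)/def2-SVP in the gas phase proved 4.3 kcal/mol too high. Across the step as a whole, the computed figure is a -1.0 kcal/mol reaction energy at B3LYP-D3(BJ)/def2-SVP in the gas phase, in electronic energy, between the reactant and the product, each at its lowest located minimum.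

Next, how far each bond has come: bond orders are Wiberg bond orders in the IAO basis and charges are IAO charges. The saddle point has C4-C3 with a bond order of 0.44 at the transition state and C4-C9 with a bond order of 0.45. In the ring, the bonds drawn double on the right have C9-C2 with a bond order of 1.24 and C1-C6 with a bond order of 1.43. The bonds drawn double on the left have C3-C1 with a bond order of 1.32 and C6-C2 with a bond order of 1.40.

Charges go atom by atom. For the migrating carbon the reactant end has C4 with a charge of 0.28 e at the reactant end of the path, beside C4 with a charge of 0.27 e at the transition state. For the carbon it leaves, the reactant end has C9 with a charge of -0.03 e at the reactant end of the path, beside C9 with a charge of -0.01 e at the transition state. For the carbon it joins, the reactant end has C3 with a charge of -0.15 e at the reactant end of the path, beside C3 with a charge of -0.15 e at the transition state.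

Back to the two bonds in play. C4-C3 has covered 45% of the way to its product bond order, and C4-C9 has covered 52% of the way to its product bond order. The step shows a synchronicity of 0.93 at the transition state. On average the two forming and breaking bonds stand at 48% of their change in bond order at the transition state. On the position of the saddle point along the path: the blind forecast that the transition state would be early does not hold: the saddle point is central.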